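`O=[S@:2]1[CH2:4][CH:1]=[CH:7][C@@H:5](C(F)(F)F)[O:6]1`

C4-S2 and C5-O6 are the bonds at issue in `O=[S@:2]1[CH2:4][CH:1]=[CH:7][C@@H:5](C(F)(F)F)[O:6]1>>O=[S:2]=[O:6].FC(F)(F)/[CH:5]=[CH:7]/[CH:1]=[CH2:4]`. The step drawn here, read from left to right, is a retro-hetero-Diels-Alder loss of sulfur dioxide from a sultine to a diene. The reactant, `O=[S@:2]1[CH2:4][CH:1]=[CH:7][C@@H:5](C(F)(F)F)[O:6]1`, is a six-membered ring of S2, C4, C1, C7, C5 and O6. S2 is a sulfur stereocentre with single bonds to C4 and O6 and a double bond to an oxygen outside the ring. C4 is a methylene group, and C1 and C7 each carry one hydrogen and share the double bond of the ring. C5, the second stereocentre, carries one hydrogen and the trifluoromethyl group and is bonded to O6. The product side holds two separate molecules: sulfur dioxide, `O=[S:2]=[O:6]`, which contains S2 and O6, and an open-chain diene, `[CH2:4]=[CH:1]/[CH:7]=[CH:5]/C(F)(F)F`, whose chain runs C4, C1, C7, C5, with a methylene end at C4 and the trifluoromethyl group at C5. C4-S2 breaks and C5-O6 breaks. No bond forms between atoms that were unconnected in the ring. C4-C1 rises to a double bond, as do C7-C5, drawn trans, and O6-S2. C1-C7 drops to a single bond. All energies are electronic energies in the gas phase; a reaction energy is the difference between the separate, relaxed molecules of the two sides; the geometries come from B3LYP-D3(BJ)/def2-SVP and stay the same at both levels. For this step the calculation gives a reaction energy of 11.2 kcal/mol at B3LYP-D3(BJ)/def2-SVP and of 4.6 kcal/mol at ωB97M-V/def2-TZVP: a shift of -6.6 kcal/mol. Within the class, over 326 counted steps, the shift has a median of -5.8 kcal/mol, eight of ten from -6.9 kcal/mol to -4.1 kcal/mol; this step is among those counted and lies inside that span. For a further step in this class, take 5.8 kcal/mol off its reaction energy at B3LYP-D3(BJ)/def2-SVP to estimate the one at ωB97M-V/def2-TZVP, allowing 1.7 kcal/mol, that span's farthest reach from its median; it is the shift's spread that the margin measures: how near either level comes to the true value is another matter. For this step the rule yields 11.2 kcal/mol less 5.8 kcal/mol, that is 5.4 kcal/mol; the calculation at ωB97M-V/def2-TZVP has 4.6 kcal/mol, a gap of 0.8 kcal/mol, inside the margin.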